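`C[C@H:6]1[CH:3]=[C:1](C(=O)C(F)(F)F)[O:4]1>>C/[CH:6]=[CH:3]/[C:1](C(=O)C(F)(F)F)=[O:4]`

`CN(C)C(=O)[C:1]1=[CH:3][C@@H:6](C)[O:4]1>>CN(C)C(=O)[C:1](/[CH:3]=[CH:6]/C)=[O:4]`

Read from left to right, both reactions drawn here are of one class: each is a four-electron ring opening of a 2H-oxete.

In both the trifluoroacetyl member and the dimethylcarbamoyl member, the ring and the bond changes stay the same. Each starting molecule is a four-membered ring of three carbons and one oxygen, with one carbon-carbon double bond in it. C1 and C3 carry that double bond, O4 links C1 to C6, and C6 holds a methyl group and one hydrogen. One bond breaks, O4-C6, and no new link between atoms forms, so the ring opens to a chain. In the drawing, C1-C3 drops to a single bond, while O4-C1 and C3-C6 each rise to a double bond.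

The one group that is changed stands on C1: a trifluoroacetyl group in one member, a dimethylcarbamoyl group in the other, each attached through its carbonyl carbon. C1 has no bond made or broken as drawn. It is bonded directly to O4, so the group stands next to an atom at one end of the breaking bond.

Each product is an open chain with a trans C3-C6 double bond carrying the methyl group on C6. C1 is now a carbonyl carbon, bonded to the carbonyl carbon of the group. The trifluoroacetyl member's chain ends in a trifluoromethyl group, the dimethylcarbamoyl member's in a dimethylamino group.

For either member a barrier is the height above the reactant at its lowest located minimum; a gap is called only where it is larger than 1.0 kcal/mol; the energies in both media rest on the geometries optimised in the gas phase; electronic energy and the level B3LYP-D3(BJ)/def2-SVP apply to every barrier here.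

The trifluoroacetyl member's barrier stands at 23.4 kcal/mol and the dimethylcarbamoyl member's at 22.4 kcal/mol in the gas phase; with 1.0 kcal/mol between the two, the barriers are too close to call.

In a conductor-like polarizable continuum model of acetonitrile the barrier is 22.1 kcal/mol for the trifluoroacetyl member and 20.9 kcal/mol for the dimethylcarbamoyl member: the dimethylcarbamoyl member has the lower barrier, by 1.2 kcal/mol.

The change from the gas phase to the conductor-like model of acetonitrile moves the trifluoroacetyl member's barrier by -1.3 kcal/mol and the dimethylcarbamoyl member's by -1.5 kcal/mol; the gap between the two, counted as the dimethylcarbamoyl member's barrier less the trifluoroacetyl member's, changes from -1.0 kcal/mol to -1.2 kcal/mol, by 0.2 kcal/mol.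

Across 368 counted pairs of 264 reactions in this class, a gap moves by 0.4 kcal/mol in the median where a barrier moves by 1.8 kcal/mol (sizes alone), and by 0.9 kcal/mol or less in eight pairs of ten; 296 of the pairs have a gap that is called in the gas phase: in the conductor-like model of acetonitrile the order is kept in 287 of these, turned round in none and too close to call in 9; this pair is one of those counted.

If a further pair of this class is in question, carry the gap over from the gas phase to the conductor-like model of acetonitrile unchanged and allow 0.9 kcal/mol, which covers eight cases of ten; a single barrier is another matter: its median move, 1.8 kcal/mol, is at least twice the gap's, 0.4 kcal/mol; these numbers leave aside how near the continuum model comes to the truth.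

For this pair the gap's move is 0.2 kcal/mol: within the 0.9 kcal/mol that covers eight cases of ten; and an order that cannot be called in the gas phase is called in the conductor-like model of acetonitrile: the lower barrier is the dimethylcarbamoyl member's.

How often such an estimate holds was counted on some computed cases of the class; for further cases it may hold less often.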